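Which bonds have to be made and broken, named by their atom labels, when the two molecules of `FC(F)[C:1]#[N+:5][S-:3].COC(=O)O[CH:2]=[C:6](C)C>>COC(=O)O[C@H:2]1[S:3][N:5]=[C:1](C(F)F)[C:6]1(C)C` become one?

The step drawn here, read from left to right, is a 1,3-dipolar cycloaddition of a nitrile sulfide to an alkene.

Two bonds have to be made: C1-C6, which joins the nitrile carbon to the alkene carbon bearing two methyl groups, and S3-C2, which joins the terminal sulfur to the alkene carbon bearing a hydrogen and the oxygen of a methyl carbonate group. The drawing parts no pair of atoms completely. C6-C2 drops to a single bond, and C1-N5, triple on the reactant side, is a double bond on the product side.

The nitrile sulfide `FC(F)[C:1]#[N+:5][S-:3]` is a three-atom chain of C1, N5 and S3, drawn with a positive charge on N5 and a negative charge on S3. C1 carries a difluoromethyl group. The alkene `COC(=O)O[CH:2]=[C:6](C)C` supplies C2 and C6, and each new bond joins one end of the chain to one end of that double bond.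

The product `COC(=O)O[C@H:2]1[S:3][N:5]=[C:1](C(F)F)[C:6]1(C)C` is a neutral five-membered ring of C2, S3, N5, C1 and C6, and the formal charges of the nitrile sulfide have no counterpart in its drawing. C2 is drawn as a stereocentre with a defined configuration.

A single level serves throughout, B3LYP-D3(BJ)/def2-SVP in the gas phase, for geometries and harmonic frequencies too; each reaction energy is the difference between the separate, relaxed molecules of the two sides: what the product side has, less what the reactant side has; in this class two molecules become one. This step's reaction energy: -51.5 kcal/mol in electronic energy, -47.6 kcal/mol with zero-point energy; the correction is +3.9 kcal/mol. Zero-point energy is what vibrations hold even at absolute zero; two molecules end as one, so free motion has turned into further vibrations, and the product side holds more zero-point energy. Whatever the class, over 22,029 computed steps in which two molecules become one, the largest with 28 non-hydrogen atoms, the median correction is +4.5 kcal/mol, four in five from +3.4 kcal/mol to +5.6 kcal/mol; for a step whose class is not counted, that gives: electronic reaction energy plus 4.5 kcal/mol, margin 1.1 kcal/mol. That margin comes from the classes counted, most of them cycloadditions, and holds less often outside them. For the 792 steps counted in this class alone the correction has a median of +3.8 kcal/mol and spans +3.3 kcal/mol to +4.6 kcal/mol in four cases of five; this step lies inside that range. On a further step of the class the estimate of the reaction energy with zero-point energy is its electronic reaction energy plus 3.8 kcal/mol, give or take 0.8 kcal/mol, as far as that range reaches from the median; it is the correction's spread that the margin measures: how accurate the reaction energy is at this level is another matter. Worked on this step, the rule by the count of molecules gives -47.0 kcal/mol; computed: -47.6 kcal/mol; 0.6 kcal/mol apart, inside the count's margin of 1.1 kcal/mol. By the class's rule the estimate is -51.5 kcal/mol plus 3.8 kcal/mol, or -47.7 kcal/mol: a gap of 0.1 kcal/mol to the computed -47.6 kcal/mol, inside that rule's margin of 0.8 kcal/mol; of the two the class's rule lands nearer. On the same geometries the more reliable ωB97M-V/def2-TZVP gives this step an electronic reaction energy of -60.7 kcal/mol.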